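`CC(C)[N:1]=[N+:4]=[N-:3].Fc1cc(F)cc([C:7]#[N:6])c1`

The ring to keep in mind has five atoms: N1, N4 and N3 from the azide, N6 and C7 from the cyano group. Here is the reaction as drawn: `CC(C)[N:1]=[N+:4]=[N-:3].Fc1cc(F)cc([C:7]#[N:6])c1>>CC(C)[n:1]1[n:4][n:3][n:6][c:7]1-c1cc(F)cc(F)c1`. The step drawn here, read from left to right, is a 1,3-dipolar cycloaddition of an organic azide to a cyano group.

Left side, one partner at a time. In `CC(C)[N:1]=[N+:4]=[N-:3]` the isopropyl group is bonded to N1, N4 is the middle nitrogen with the formal plus charge, and N3 is the end nitrogen with the formal minus charge. In `[N:6]#[C:7]c1cc(F)cc(F)c1` C7 and N6 make up the cyano group, joined by a triple bond, and C7 is bonded to a benzene ring that carries two fluorine atoms, both meta to it.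

Right side: `CC(C)[n:1]1[n:4][n:3][n:6][c:7]1-c1cc(F)cc(F)c1` holds a five-membered ring of four nitrogens and one carbon. Going round it: N1, N4, N3, N6, C7, back to N1. The isopropyl group is still on N1 and the difluorophenyl ring is still on C7. Reading across the arrow, two bonds form: N1-C7 forms between the azide's substituted nitrogen and the cyano carbon, and N3-N6 forms between the azide's end nitrogen and the cyano nitrogen. The bonds N1-N4, N4-N3 and C7-N6 are in that ring too, between neighbours already joined on the left. Every atom on the left turns up on the right.

Everything so far comes off the drawing; from here on it is the calculation. Conventions for these notes: here the level is B3LYP-D3(BJ)/def2-SVP in the gas phase, energies are told in electronic energy and a barrier is measured from the complex of the two partners, save where something else is named. Also, the bond orders are of Wiberg's kind, in the IAO basis.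

The atoms to look at are N1 and C7, and N3 and N6. Once 4% of the stretch of the path in which the bonds change lies behind, the electronic energy at B3LYP-D3(BJ)/def2-SVP in the gas phase has come to 15.7 kcal/mol above the complex of the two partners; N1-C7 measures 2.32 Å (bond order 0.09), N3-N6 measures 2.51 Å (0.06).

How high is the barrier to forming N1-C7 and N3-N6? The calculation gives a barrier of 26.3 kcal/mol at B3LYP-D3(BJ)/def2-SVP in the gas phase, in electronic energy, above the complex of the two partners. Beside it stands a barrier of 28.6 kcal/mol at ωB97M-V/def2-TZVP//B3LYP-D3(BJ)/def2-SVP in the gas phase, in electronic energy, above the complex of the two partners.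

Where does the transition state lie on the stretch in which N1-C7 and N3-N6 form? The transition state lies at 41% of the stretch of the path in which the bonds change. Is that transition state early or late for the pair N1-C7 and N3-N6? Early or late is judged here by the bond orders: on average the two forming bonds have come 30% of their way at the transition state (early under 40%, late over 60%), which makes it early; the place on the way, in per cent of the stretch, is a second measure.

The same atoms once more: N1 with C7, N3 with N6. Once 76% of the stretch of the path in which the bonds change lies behind, the electronic energy at B3LYP-D3(BJ)/def2-SVP in the gas phase has come to 4.6 kcal/mol above the complex of the two partners; N1-C7 measures 1.51 Å (bond order 0.98), N3-N6 measures 1.74 Å (0.88). At 76% of that stretch the path is not yet at its end: the energy there lies 30.6 kcal/mol above the minimum at the product end of the path. The step comes out with a -26.0 kcal/mol reaction energy at B3LYP-D3(BJ)/def2-SVP in the gas phase, in electronic energy, between the minima at the two ends of the path.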